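`F[CH2:6][C:4][Cl:1]`

H6-C4 to make, H6-C6 to break, in `F[CH2:6][C:4][Cl:1]>>F/[CH:6]=[CH:4]/[Cl:1]`. The step drawn here, read from left to right, is a 1,2-shift of hydrogen in a singlet carbene. On the left stands `F[CH2:6][C:4][Cl:1]`, and its carbene carbon is C4, which has two neighbours as drawn, Cl1 and C6, and bears no hydrogen. C6 is a saturated carbon carrying fluorine, H6 and a second hydrogen. On the right stands `F/[CH:6]=[CH:4]/[Cl:1]`, an alkene with one halogen on each carbon. H6 passes from C6 to its neighbour C4. In the product, C4 carries Cl1 and the former H6, while C6 carries fluorine and its remaining hydrogen. C6-C4 rises to a double bond. The drawing makes the alkene trans, with fluorine on C6 across the double bond from Cl1 on C4. The comparison is of electronic energies in the gas phase; each reaction energy is taken between the reactant and the product, each at its lowest located minimum; the geometries come from B3LYP-D3(BJ)/def2-SVP and stay the same at both levels. For this step the calculation gives a reaction energy of -58.6 kcal/mol at B3LYP-D3(BJ)/def2-SVP and of -56.1 kcal/mol at B3LYP-D3(BJ)/def2-TZVP: a shift of +2.5 kcal/mol. In this class, with 117 steps counted, the median shift is +1.5 kcal/mol, with eight of ten between +0.7 kcal/mol and +2.2 kcal/mol; this step is among those counted and lies over that span. For a further step in this class, its reaction energy at B3LYP-D3(BJ)/def2-SVP plus 1.5 kcal/mol stands for the one at B3LYP-D3(BJ)/def2-TZVP, usually to within 0.8 kcal/mol, that span's farthest reach from its median; what the margin covers is the shift's spread among the counted steps, not the error of either level. Worked on this step, -58.6 kcal/mol plus 1.5 kcal/mol makes -57.1 kcal/mol, where B3LYP-D3(BJ)/def2-TZVP gives -56.1 kcal/mol, 1.0 kcal/mol away, outside the margin.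

How often such an estimate holds was counted on some computed cases of the class; for further cases it may hold less often.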